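Faced with `COC1=[CH:1][C@:10]2(CO)[N:5]=[N:9][C@H:8]1[N:7]=[N:3]2>>COc1[cH:8][n:9][n:5][c:10](CO)[cH:1]1.[N:7]#[N:3]`, the forecaster thought of a bicycle unravelling, with a bridge of two nitrogens leaving as dinitrogen. The step drawn here, read from left to right, is a retro-Diels-Alder loss of dinitrogen from the bicyclic adduct of an azine and an alkyne. In the reactant, C10 and C8 are the two bridgeheads, and three bridges of two atoms each join them: N3 and N7, N5 and N9, and C1 with the carbon that bears the methoxy group. C10 carries the hydroxymethyl group, and C8 carries a hydrogen. The methoxy carbon is bonded to C8 on one side and to C1 on the other. Two bonds break, C10-N3 and N7-C8. N3-N7 rises to a triple bond and leaves as dinitrogen. The six-membered ring that stays behind contains C10, C1, the methoxy carbon, C8, N9 and N5, and in the drawn product it is an aromatic ring. Inside that ring, C10-N5, C10-C1 and C8-N9 gain double-bond character.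

The forecaster reasoned that the loss of so stable a molecule and the creation of an aromatic ring would supply an enormous driving force. A step with that driving force should have an early transition state, close to the reactant in structure. The two breaking bonds should then be stretched only in part. The forecaster concluded that the barrier should be low, since the new ring, the release of gas and the early transition state all pointed that way. The forecaster argued that the two bridgeheads were not equivalent. The forecaster thought that C10, with no hydrogen on it, would hold N3 more weakly than C8 would hold N7. C10-N3 should therefore stretch further than N7-C8 on the way to the transition state. The methoxy group next to C8 was expected to help the other side, though less directly.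

The geometry of the two breaking bonds comes next, one side of the bridge at a time. On the side of the substituted bridgehead, the path starts from a C10-N3 distance of 1.53 Å at the reactant end of the path. The optimised saddle point has a C10-N3 distance of 1.69 Å at the transition state. The forecast of 2.08 Å for C10-N3 proved 0.39 Å too long. The other side of the bridge starts from an N7-C8 distance of 1.52 Å at the reactant end of the path and reaches an N7-C8 distance of 1.67 Å at the transition state. The forecast of 1.98 Å for N7-C8 proved 0.31 Å too long. Set side by side, C10-N3 at the transition state, 1.69 Å, and N7-C8, 1.67 Å, are about the same.

Distances alone leave open how much of each bond has gone, and the electrons come in here. For this question, by bond order is meant the Wiberg bond order in the IAO basis, by charge the IAO charge, at B3LYP-D3(BJ)/def2-SVP. The saddle point carries C10-N3 with a bond order of 0.69 at the transition state and N7-C8 with a bond order of 0.73. The departing pair of nitrogens shows N3-N7 with a bond order of 2.18, and the pair that stays in the ring shows N9-N5 with a bond order of 1.82. The ring bonds named above stand at C10-N5 with a bond order of 1.04, C10-C1 with a bond order of 1.07 and C8-N9 with a bond order of 1.05. C10-N3 has covered 23% of the way to its product bond order, and N7-C8 has covered 21% of the way to its product bond order. The two breaking bonds have made 22% of their change in bond order on average. On the position of the saddle point along the path, the blind forecast that the transition state would be early holds: the transition state is early. At the transition state, C10-N3 and N7-C8 are about equally far along, with a synchronicity of 0.95 at the transition state. Along the path C10-N3 and N7-C8 change together, and the path has a single stage.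

The atoms of the departing bridge can be followed by their charges as well. One bridge nitrogen runs from -0.11 e on N3 at the reactant end of the path to -0.08 e on N3 at the transition state. Its partner runs from -0.08 e on N7 at the reactant end of the path to -0.05 e on N7 at the transition state. The substituted bridgehead runs from 0.13 e on C10 at the reactant end of the path to 0.13 e on C10 at the transition state, and the other bridgehead from -0.01 e on C8 at the reactant end of the path to -0.01 e on C8 at the transition state.

That leaves the energies, starting with the whole step and ending with the climb to the saddle point. Unless something else is named, barriers are counted from the reactant at its lowest located minimum and given in free energy (harmonic, 1 M), in the gas phase, at ωB97M-V/def2-TZVP//B3LYP-D3(BJ)/def2-SVP. The overall change is a reaction energy that comes to -75.0 kcal/mol between the separate, relaxed molecules of the two sides, in free energy (harmonic, 1 M) at ωB97M-V/def2-TZVP//B3LYP-D3(BJ)/def2-SVP in the gas phase. Two continuum surroundings serve as a test of the climb. Going from the gas phase to the SMD (solvation model based on density) continuum model of acetonitrile at B3LYP-D3(BJ)/def2-SVP, in electronic energy, moves the barrier, counted from the reactant at its lowest located minimum, by 0.0 kcal/mol: the two values count as about the same. Going from the gas phase to the SMD (solvation model based on density) continuum model of toluene at B3LYP-D3(BJ)/def2-SVP, in electronic energy, moves the barrier, counted from the reactant at its lowest located minimum, by 0.0 kcal/mol: the two values count as about the same. The height itself can then be read across the functionals. Keeping the structures of the saddle point and of the minima on both sides as B3LYP-D3(BJ)/def2-SVP gave them, the barrier in free energy (harmonic, 1 M) above the reactant at its lowest located minimum in the gas phase is 0.4 kcal/mol at B3LYP-D3(BJ)/def2-SVP, 1.1 kcal/mol at M06-2X/6-311+G(d,p), 1.1 kcal/mol at M06-2X/def2-TZVP, 1.6 kcal/mol at ωB97X-D/6-311+G(d,p) and 1.5 kcal/mol at ωB97M-V/def2-TZVP. The blind forecast of 12.0 kcal/mol for the barrier in free energy (harmonic, 1 M) above the reactant at its lowest located minimum at ωB97M-V/def2-TZVP//B3LYP-D3(BJ)/def2-SVP in the gas phase proved 10.5 kcal/mol too high.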